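The ring in which the bonds change is the six-membered ring of the sultine `CC(=O)[C@@H]1C=CCO[S@@]1=O`, and the reaction as drawn is `CC(=O)[C@@H:2]1[CH:6]=[CH:5][CH2:4][O:1][S@@:7]1=O>>CC(=O)/[CH:2]=[CH:6]/[CH:5]=[CH2:4].O=[S:7]=[O:1]`. The step drawn here, read from left to right, is a retro-hetero-Diels-Alder loss of sulfur dioxide from a sultine to a diene.

Going round the ring of the reactant, O1 is joined to S7, S7 to C2, C2 to C6, C6 to C5 by the drawn double bond, C5 to C4, and C4 back to O1. S7 carries a second oxygen outside the ring, drawn with a double bond, and S7 is a stereocentre. C2 is also a stereocentre: it bears one hydrogen and an acetyl group, whose carbonyl carbon is attached directly to C2. The acetyl group therefore sits on the ring carbon that is bonded to sulfur, and C6 stands next to that carbon. C6 and C5 each bear one hydrogen. C4 is a methylene carbon that bears O1, and hydrogen is its only other substituent outside the ring.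

Two bonds break: C2-S7, between carbon and sulfur, and C4-O1, between carbon and oxygen. No bond forms between atoms that were unconnected in the reactant, and one molecule gives two. S7 leaves with O1 and the second oxygen as sulfur dioxide, `O=[S:7]=[O:1]`, and O1-S7 rises to a double bond. The four carbons C2, C6, C5 and C4 remain as the open chain `[CH2:4]=[CH:5]/[CH:6]=[CH:2]/C(C)=O`. In this chain C2-C6 rises to a double bond, C5-C4 rises to a double bond, and C6-C5 drops to a single bond. The acetyl group stays on C2, at one end of the diene, and C4 becomes the methylene end at the other. The double bond C2-C6 is drawn with the acetyl group and C5 trans across it. The stereocentres at C2 and S7 are gone in the products as drawn.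

In the calculation the reacting atoms form, at the saddle point, a ring of six atoms. The shape there is endo and s-trans, the oxygen of the carbonyl group on C2 lying on the side of its bond to C2 away from the forming double bond C2-C6.

How far a bond has come means the share that it has made of its change in Wiberg bond order between the path's two ends; energies are electronic, at B3LYP-D3(BJ)/def2-SVP, in the gas phase, counted from the minimum at the reactant end of the path. The step has a barrier of 17.1 kcal/mol and a reaction energy of +5.6 kcal/mol. The saddle point has C2-S7 at 2.38 Å (bond order 0.33) and C4-O1 at 1.88 Å (bond order 0.46). There the two breaking bonds have come 56% of their way on the mean; in its class, 276 steps computed alike, the median is 55% and eight of ten lie between 53% and 57%: this step lies at the upper edge of that span, within a point of its end. Up to a reaction energy of +7.3 kcal/mol, their median, these steps make up the less uphill half, with saddle points at a median of 54%; the other half at 56%: in this class the bonds have come less far at the saddle points of the less uphill steps; this step is of the less uphill half. Over 167 classes computed alike the classes' saddle points lie at a median of 26% in the most downhill third of the classes, by their median reaction energies (-107.9 kcal/mol to -35.0 kcal/mol), of 39% in the middle third and of 51% in the third at the uphill end (-7.8 kcal/mol to +38.4 kcal/mol); this step's class, at +7.3 kcal/mol, stands in the last third; for related steps textbooks know this direction, the more downhill the earlier the saddle point, as the Hammond postulate. Within 2 points of the median of this step's class: there lie eight of ten or more of its steps, and so much a next step of the class has to allow for; less far the less uphill that next step is.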